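The bonds to make are there in the labels of `C[C:8]#[N+:3][O-:6].CC(=O)O[CH:5]=[C:4](C)C>>CC(=O)O[C@@H:5]1[C:8](C)=[N:3][O:6][C:4]1(C)C`: C8-C5 and O6-C4 are new, and none of the drawn bonds breaks. As drawn, from left to right, this step is a 1,3-dipolar cycloaddition of a nitrile oxide to an alkene.

Take the left-hand partner, the nitrile oxide. It is a chain of three atoms, C8, N3 and O6, with a triple bond from C8 to N3 and a single bond from N3 to O6. N3 carries the formal positive charge and O6 the formal negative one. What sits on this chain? One methyl group on C8, and N3 and O6 bear nothing further.

Now the second partner, the alkene. Its double bond runs from C5 to C4. What does each end carry? C5 holds one hydrogen and the oxygen of an acetoxy group, so an ester group stands right next to this reacting carbon. C4 holds two methyl groups and no hydrogen.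

Which end of the chain meets which end of the double bond? The labels tell you: C8 joins C5, and O6 joins C4. N3 stands in the middle of the chain and takes no new partner. Count round the product: C5, C8, N3, O6, C4, and back to C5. That is a ring of five atoms, three of them from the nitrile oxide and two from the alkene.

What happens to the multiple bonds? C8-N3 drops to a double bond, and C5-C4 drops to a single bond. N3-O6 is drawn single on both sides of the arrow. The formal charges on N3 and O6 are gone, and the product is drawn neutral.

Where do the groups end up? The methyl group stays on C8, now a ring carbon. C5 bears four different neighbours, the hydrogen, the acetoxy oxygen, C8 and C4, and the product is drawn with a defined configuration there. C4 keeps its two methyl groups and carries O6 as well.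

At the saddle point the reacting atoms form a ring of five atoms. How far have the bonds come at that point?

A bond's progress is the share made of its change in Wiberg bond order from end to end of the path; the energies, electronic, in the gas phase, at B3LYP-D3(BJ)/def2-SVP, count from the complex of the two partners. The barrier comes to 19.7 kcal/mol, the reaction energy to -33.3 kcal/mol. The saddle point in numbers: C8-C5 2.20 Å (bond order 0.31) and O6-C4 2.31 Å (bond order 0.21). 28%: so far, on the mean, the two forming bonds have come at the saddle point; over 1,461 steps of the class, computed alike, the median is 26%, and the middle eight tenths run from 21% to 31%: this step lies inside that span. Of these steps the half with a reaction energy of -34.6 kcal/mol or under has its saddle points at a median of 24%, the other half at 29%: in this class the bonds have come less far at the saddle points of the more downhill steps; this step is of the less downhill half. Its class beside two others computed alike, in the order of their median reaction energies; each gives that median and the median of how far the bonds have come at the saddle points: this step's class, 1,461 steps: -34.6 kcal/mol, 26%; a hetero-Diels-Alder reaction of a heterodiene with an alkene, 165 steps: -29.0 kcal/mol, 35%; a retro-Diels-Alder loss of an alkyne from a 7-oxanorbornadiene to a furan, 90 steps: +11.2 kcal/mol, 60%. Eight of ten or more of the steps of this step's class keep within 5 points of its median; allow for as much on a next step of the class; less far the more downhill that next step is. With the geometries unchanged, a better level, ωB97M-V/def2-TZVP, gives this step a reaction energy of -43.3 kcal/mol. At ωB97M-V/def2-TZVP the median reaction energy for this step's class would be about -45 kcal/mol in place of -34.6 kcal/mol.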